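The bonds to be made and broken can be read from the labels of `C[N-:9][N+:4]#[C:7]C(F)(F)F.CC(=O)O[CH:5]=[CH2:3]>>CC(=O)O[C@@H:5]1[N:9](C)[N:4]=[C:7](C(F)(F)F)[CH2:3]1`: C7-C3 and N9-C5 are the two new bonds, and C3-C5 and C7-N4 each keep their atoms but give up multiple bonding. The step drawn here, read from left to right, is a 1,3-dipolar cycloaddition of a nitrile imine to an alkene. What are the two molecules? On the left stands `C[N-:9][N+:4]#[C:7]C(F)(F)F`, the nitrile imine, a chain of C7, N4 and N9. C7 carries a trifluoromethyl group, N9 carries a methyl group, and N4 bears nothing beyond its two neighbours. As drawn, N4 has the formal plus charge, N9 has the formal minus charge, and C7-N4 is a triple bond. The partner, `[CH2:3]=[CH:5]OC(C)=O`, is the alkene, vinyl acetate. Its double bond is C3-C5. C3 is a methylene end, and C5 carries one hydrogen and the oxygen of the acetate group. Which atom joins which? The labels tell you: C7, the carbon with the trifluoromethyl group, joins the methylene end C3, and N9, the nitrogen with the methyl group, joins C5, the carbon with the oxygen. C3-C5 drops to a single bond, and C7-N4 stands as a double bond in the product. And what is new in `CC(=O)O[C@H:5]1[CH2:3][C:7](C(F)(F)F)=[N:4][N:9]1C`? A five-membered ring, closed by the two new bonds, with no formal charge left on it. The acetate oxygen stays on C5, now a ring carbon and a stereocentre, drawn in one configuration. On geometries from B3LYP-D3(BJ)/def2-SVP throughout: electronic energies in the gas phase, with barriers from the complex of the two partners. The two molecules first bind to a complex that lies 3.1 kcal/mol below them at B3LYP/def2-SVP; from the separated molecules the saddle point stands at 6.7 kcal/mol: the barriers here count from the complex, where the climb starts. One caution: in a basis of this size each partner borrows the other's basis functions once the two are close, which lowers the complex and the transition state by a few kcal/mol against the separated molecules (basis-set superposition). -1.8 kcal/mol: by so much this step's barrier moves from B3LYP/def2-SVP, 9.8 kcal/mol, to B3LYP-D3(BJ)/def2-SVP, 8.0 kcal/mol. Eight of ten of the 285 steps of its class computed alike show a move between -3.2 kcal/mol and -1.2 kcal/mol, with a median of -2.2 kcal/mol: this step lies inside that span. What to allow for on a next step of this class computed alike: 1.0 kcal/mol around the barrier at B3LYP/def2-SVP with the class's median added, as in eight of ten or more of these steps. This step's own sum, 7.6 kcal/mol, misses its barrier at B3LYP-D3(BJ)/def2-SVP by 0.4 kcal/mol: within the allowance; with nothing added the two barriers lie 1.8 kcal/mol apart; this step is one of the 285 steps counted.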